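Notes to self, one step: `C[C:2](C)=[CH:6][CH:3]=[O:4].c1coc([CH:7]=[CH2:5])c1>>C[C:2]1(C)[CH:6]=[CH:3][O:4][C@@H:7](c2ccco2)[CH2:5]1`.

Seeing these structures, the forecaster thought that the unsaturated aldehyde would serve as a four-atom heterodiene and the vinyl group on the furan as the two-atom partner.

The step drawn here, read from left to right, is a hetero-Diels-Alder reaction of a heterodiene with an alkene.

Partner A is `C[C:2](C)=[CH:6][CH:3]=[O:4]`, which bears C2, C3, O4 and C6, and partner B is `[CH2:5]=[CH:7]c1ccco1`, which bears C5 and C7.

Reading the drawing: C2-C5 and O4-C7 form, and they close a six-membered ring with O4 in it. C2 carries the two methyl groups, and C7 carries the furan ring. C6-C3 gains double-bond character. C2-C6 drops to a single bond, C3-O4 drops to a single bond and C5-C7 drops to a single bond.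

The forecaster reasoned that the carbonyl group would make partner A electron-poor and that the furyl group would make partner B electron-rich. It reasoned that C5 should be the nucleophilic end and that C2 should be the electrophilic end, so the C2-C5 bond should lead. The forecaster argued that O4-C7 should lag because the furyl group on C7 would stabilise positive character developing there. The forecaster expected the two methyl groups on C2 to push the C2-C5 distance out. The forecaster judged that an uncatalysed reaction of this kind would be slow. It reasoned that the free-energy cost should include a further loss of motional freedom between the complex and the transition state. The forecaster concluded that the transition state should come early on the path.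

Now the saddle point. Its reacting atoms form a ring of six atoms, and the arrangement is endo. On the carbon-carbon side, the optimised structure has C2-C5 measuring 1.95 Å at the transition state. The forecast of 2.25 Å for C2-C5 proved 0.30 Å too long. Across the oxygen side the calculation has O4-C7 measuring 2.37 Å. The forecast of 2.62 Å for O4-C7 proved 0.25 Å too long. For scale, the path ends with C2-C5 measuring 1.54 Å at the product end of the path and O4-C7 measuring 1.44 Å.

How far have the bonds come? The bond orders are of Wiberg's kind, in the IAO basis and the charges are IAO charges, at B3LYP-D3(BJ)/def2-SVP. At the saddle point the forming bonds carry C2-C5 with a bond order of 0.53 at the transition state and O4-C7 with a bond order of 0.19. The bonds of the old framework show C6-C3 with a bond order of 1.37, C2-C6 with a bond order of 1.28 and C3-O4 with a bond order of 1.55. Over in the vinyl unit the computed structure has C5-C7 with a bond order of 1.38. As for progress, C2-C5 has covered 54% of the way to its product bond order, and O4-C7 has covered 20% of the way to its product bond order. On average the two forming bonds stand at 37% of their change in bond order. On its place along the path, the blind forecast that the transition state would be early holds: the saddle point is early. Along the path the bonds change in one stage.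

Next, the frontier orbitals of the two partners. Partner B has the HOMO of partner B at -5.9 eV at B3LYP-D3(BJ)/def2-SVP and partner A has the LUMO of partner A at -1.7 eV at B3LYP-D3(BJ)/def2-SVP. The gap from the HOMO of partner A to the LUMO of partner B at B3LYP-D3(BJ)/def2-SVP, 5.8 eV, is larger than the gap from the HOMO of partner B to the LUMO of partner A at B3LYP-D3(BJ)/def2-SVP, 4.1 eV. Counting charge on each molecule, partner A has taken up 0.18 e of charge at the transition state, and partner B has given up 0.18 e of charge at the transition state.

Energies come at the end of these notes. The level is ωB97X-D/def2-TZVP//B3LYP-D3(BJ)/def2-SVP in the gas phase, the energies are given in free energy (harmonic, 1 atm) and a barrier is counted from the complex of the two partners, unless something else is named. Getting the partners into shape comes at a price. The electronic distortion energy of partner A at B3LYP-D3(BJ)/def2-SVP in the gas phase, 24.2 kcal/mol, is larger than that of partner B, 11.2 kcal/mol. Against that stands an electronic interaction energy of -16.1 kcal/mol between the two distorted partners at the transition state at B3LYP-D3(BJ)/def2-SVP in the gas phase. The path closes with a reaction energy of -10.2 kcal/mol at ωB97X-D/def2-TZVP//B3LYP-D3(BJ)/def2-SVP in the gas phase, in free energy (harmonic, 1 atm), between the minima at the two ends of the path.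

Now the free-energy barrier. On the geometries optimised at B3LYP-D3(BJ)/def2-SVP, the saddle point's and those of the minima on both sides, the barrier in free energy (harmonic, 1 atm) above the complex of the two partners in the gas phase comes to 31.0 kcal/mol at B3LYP-D3(BJ)/def2-SVP, 32.0 kcal/mol at B3LYP/6-31G(d), 30.8 kcal/mol at B3LYP-D3(BJ)/6-31G(d), 29.9 kcal/mol at PBE0-D3(BJ)/def2-TZVP and 37.0 kcal/mol at ωB97X-D/def2-TZVP. The blind forecast of 27.5 kcal/mol for the barrier in free energy (harmonic, 1 atm) above the complex of the two partners at ωB97X-D/def2-TZVP//B3LYP-D3(BJ)/def2-SVP in the gas phase proved 9.5 kcal/mol too low.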